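Two bonds have to be made in `CCC/[CH:5]=[N+:3]1\CCC(=O)[N-:4]1.C[N:2]=[CH2:9]>>CCC[C@H:5]1[N:3]2CCC(=O)[N:4]2[N:2](C)[CH2:9]1`: C5-C9 and N4-N2. Does anything have to be broken outright? No, but look at the double bonds you see on the left: C5-N3 drops to a single bond, and C9-N2 drops to a single bond.

Now read the two partners. In `CCC/[CH:5]=[N+:3]1\CCC(=O)[N-:4]1`, C5 carries a propyl group, and N3 stands between C5 and N4. N3 has the formal positive charge and N4 the formal negative one, and both nitrogens belong to a five-membered ring with a carbonyl group in it. The partner `[CH2:9]=[N:2]C` brings C9, a methylene end, and N2, which bears the methyl group. What do you get when both new bonds are in place? C5, N3, N4, N2 and C9 make up a new five-membered ring in the product.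

As drawn, from left to right, this step is a 1,3-dipolar cycloaddition of an azomethine imine to an imine. This way round is one of two ways in which these two partners could add; calculation alone does not settle which way such partners take in an experiment.

The saddle point of this step, exo in shape, and the minima on both sides were optimised at B3LYP-D3(BJ)/def2-SVP. Every other level you meet here is a single point on those structures. You should keep two questions open. How high is the barrier at each level? And how far apart do the levels put it?

The level is B3LYP-D3(BJ)/def2-SVP in the gas phase, the energies are given in electronic energy and a barrier is counted from the separated molecules, unless something else is named. Start at home: for the saddle point, the calculation arrives at a barrier of 9.0 kcal/mol at B3LYP-D3(BJ)/def2-SVP in the gas phase, in electronic energy, above the separated molecules. Now change one part of the level's name at a time. Leave out the dispersion term and keep the basis set, and you have a barrier of 16.4 kcal/mol at B3LYP/def2-SVP//B3LYP-D3(BJ)/def2-SVP in the gas phase, in electronic energy, above the separated molecules. Keep the dispersion term and change the basis set, and you have a barrier of 9.3 kcal/mol at B3LYP-D3(BJ)/6-31G(d)//B3LYP-D3(BJ)/def2-SVP in the gas phase, in electronic energy, above the separated molecules.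

What about the two ends of the step? Take the same order of levels. The home level brings a -16.0 kcal/mol reaction energy at B3LYP-D3(BJ)/def2-SVP in the gas phase, in electronic energy, between the separate, relaxed molecules of the two sides. Without the dispersion term, you read a -9.6 kcal/mol reaction energy at B3LYP/def2-SVP//B3LYP-D3(BJ)/def2-SVP in the gas phase, in electronic energy, between the separate, relaxed molecules of the two sides. With the other basis set, the calculation has a -13.1 kcal/mol reaction energy at B3LYP-D3(BJ)/6-31G(d)//B3LYP-D3(BJ)/def2-SVP in the gas phase, in electronic energy, between the separate, relaxed molecules of the two sides.

Back to the barrier, and to the gaps between the levels, in that same order. At B3LYP-D3(BJ)/def2-SVP, in electronic energy, the D3(BJ) dispersion term lowers the barrier, counted from the separated molecules, by 7.4 kcal/mol. And the basis set? From B3LYP-D3(BJ)/def2-SVP to B3LYP-D3(BJ)/6-31G(d)//B3LYP-D3(BJ)/def2-SVP the barrier, counted from the separated molecules, moves by 0.3 kcal/mol: the two values count as about the same; both barriers are in electronic energy in the gas phase.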